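`CC(=O)[C:3]#[N+:5][O-:2].CCOC(=O)[C:1]#[CH:6]`

What do these two molecules do to each other, and what barrier does the step have?

Let us begin with the groups at the reacting atoms: an acetyl group sits on C3, an ethyl ester group sits on C1, and C6 carries a hydrogen, as the reaction shows: `CC(=O)[C:3]#[N+:5][O-:2].CCOC(=O)[C:1]#[CH:6]>>CCOC(=O)[c:1]1[c:3](C(C)=O)[n:5][o:2][cH:6]1`. As drawn, from left to right, this step is a 1,3-dipolar cycloaddition of a nitrile oxide to an alkyne.

Now take each molecule in turn. The nitrile oxide `CC(=O)[C:3]#[N+:5][O-:2]` holds the chain C3, N5, O2, with a positive charge on N5 and a negative charge on O2. The alkyne `[CH:6]#[C:1]C(=O)OCC` is ethyl propiolate, whose alkyne carbons are C1 and C6. The new bond C3-C1 forms between the carbon with the acetyl group and the carbon with the ester group. The new bond O2-C6 forms at the carbon with the hydrogen. Each of C3-N5 and C1-C6 is drawn as a triple bond in the reactants and as a double bond in a Kekulé drawing of the product. The product `CCOC(=O)[c:1]1[cH:6][o:2][n:5][c:3]1C(C)=O` is an isoxazole whose ring runs C1, C3, N5, O2, C6.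

A barrier is counted from the separated molecules; no structure was relaxed in a solvent model: each such model acts on the gas-phase geometries as they are; all barriers rest on electronic energies from B3LYP-D3(BJ)/def2-SVP. For this step the calculation gives a barrier of 5.8 kcal/mol in the gas phase and of 7.7 kcal/mol in a conductor-like polarizable continuum model of acetonitrile, a shift of +1.9 kcal/mol with the change of medium. Taking the 285 counted steps of the class together, this change of medium moves the barrier by +2.0 kcal/mol in the median; +1.1 kcal/mol to +2.9 kcal/mol covers eight of ten steps; this step belongs to those counted and lies within that span. Turning to a further step of this class, the estimate of the barrier in the conductor-like model of acetonitrile is the value in the gas phase plus 2.0 kcal/mol; the margin that goes with the estimate is 0.9 kcal/mol (so far does the span reach from its median); the margin tells how well the one medium's barrier can stand in for the other's, nothing on the continuum model's accuracy. Taking this step as the case, 5.8 kcal/mol plus 2.0 kcal/mol is 7.8 kcal/mol, beside 7.7 kcal/mol computed in the conductor-like model of acetonitrile, a distance of 0.1 kcal/mol, inside the margin; had nothing been added, 1.9 kcal/mol would lie between the two.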